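`Fc1c(F)c(F)c([C:6]#[CH:5])c(F)c1F.C[S:4][OH:8]>>C[S@:4]([C:6](c1c(F)c(F)c(F)c(F)c1F)=[CH2:5])=[O:8]`

`CO[C:6]#[CH:5].C[S:4][OH:8]>>CO[C:6](=[CH2:5])[S@@:4](C)=[O:8]`

Taken from left to right as drawn, each of the two reactions is a syn addition of a sulfenic acid to an alkyne over five centres, giving the vinyl sulfoxide.

The one swap between the two drawings is the group on C6: the pentafluorophenyl member carries a pentafluorophenyl ring there, and the methoxy member carries a methoxy group. On the left-hand side of each reaction stand two molecules. One is a terminal alkyne, with C5 holding the alkyne hydrogen and C6 holding the varied group. The other is the sulfenic acid, with a methyl group on S4, S4 bonded to O8, and O8 bonded to H8. On the right-hand side stands one molecule, the vinyl sulfoxide. The bond changes are the same for the pentafluorophenyl member and the methoxy member. C5-H8 forms, C6-S4 forms, and O8-H8 breaks. S4-O8 is drawn as a single bond on the left and as a double bond on the right; C5-C6 is drawn as a triple bond on the left and as a double bond on the right, where C5 is a methylene end carrying the former H8 and one other hydrogen. The varied group is bonded directly to C6 on both sides, on an atom whose bonds change. On the right, C6 holds that group, S4 and the double bond to C5. In the pentafluorophenyl member, a ring carbon makes the attachment to C6, and the five fluorines stand further off on the ring. In the methoxy member, the group's own oxygen makes the attachment to C6, and its methyl stands further off.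

Right-hand side less left-hand side, taken between the separate, relaxed molecules of the two sides: that is either member's reaction energy; the structures of reactants and products were optimised once, at B3LYP-D3(BJ)/def2-SVP, and both levels use them; the reaction energies compared are electronic ones, for the gas phase; reaction energies are ranked with their signs, the more negative being the lower, and not ranked at 1.0 kcal/mol or less apart.

Taken at M06-2X/def2-TZVP, the reaction energy is -27.8 kcal/mol in the pentafluorophenyl member's case and -38.0 kcal/mol in the methoxy member's: the methoxy member is lower in reaction energy by 10.2 kcal/mol.

At ωB97M-V/def2-TZVP the pentafluorophenyl member shows a reaction energy of -31.2 kcal/mol, the methoxy member one of -41.1 kcal/mol, so that the methoxy member lies 9.9 kcal/mol lower.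

The difference, the methoxy member's reaction energy less the pentafluorophenyl member's, is what a formal exchange would cost or give: the methoxy member's reaction forwards together with the pentafluorophenyl member's backwards.

Between M06-2X/def2-TZVP and ωB97M-V/def2-TZVP the shifts in reaction energy are -3.4 kcal/mol for the pentafluorophenyl member, -3.1 kcal/mol for the methoxy member; with its sign, the difference is -10.2 kcal/mol before and -9.9 kcal/mol after the change, 0.3 kcal/mol apart.

For 279 counted pairs from 200 reactions of the class, signs aside, the median is 2.9 kcal/mol for a reaction energy's shift and 0.2 kcal/mol for a difference's change, and 0.7 kcal/mol bounds the change in eight pairs out of ten; a lower member is named at M06-2X/def2-TZVP in 184 pairs; at ωB97M-V/def2-TZVP that member stays lower in 170, gives way in none, and the call is too close in 14; the pairs counted for the class include this pair.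

If a further pair from the class is to be judged, the difference at M06-2X/def2-TZVP serves as the estimate at ωB97M-V/def2-TZVP, to within 0.7 kcal/mol eight times out of ten; the lower member stays the lower in 170 of 184 pairs that can be ranked; single reaction energies are shifted at least twice as much, 2.9 kcal/mol against 0.2 kcal/mol in the median; what is measured is the change of level, not the error of either level.

Held against that rule, this pair's difference changes by 0.3 kcal/mol, within the rule's 0.7 kcal/mol; the ranking is the same both times: the methoxy member lies lower at M06-2X/def2-TZVP and at ωB97M-V/def2-TZVP.

How often such an estimate holds was counted on some computed cases of the class; for further cases it may hold less often.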